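The forecaster had before it the drawn structures, the list of bonds that change, the level of theory and the medium. It had no geometry and no energy from the calculation. The reactant is `[H]/N=[C:6](/[N:4]=[C:3](/N)O)[C:1](C)=O`, and the product is `C[C:1](=O)[C@:3](N)(O)[N:4]=[C:6]=N`. Read side by side, the two drawings show an acetyl group that changes its place of attachment. In the reactant its carbonyl carbon C1 is bonded to C6, which also carries an imine nitrogen and N4. In the product C1 is bonded to C3, the carbon on the other side of N4, which carries an amino group and a hydroxyl group. C3-C1 forms and C6-C1 breaks. The reacting atoms C1, C6, N4 and C3 make up a ring of four atoms at the transition state.

The forecaster pictured C1 as a bridge between C6 and C3, with N4 closing the small ring. It reasoned that a shift of this kind would get no orbital help and that the migrating carbon would have to slide over a short span in a cramped ring. It thought that the amino and hydroxyl groups would make C3 unwilling to accept the incoming carbon. The forecaster argued that the product would give up the conjugated arrangement of the reactant, and it expected a high barrier on those grounds. The forecaster reasoned that the product should lie above the reactant, so that the transition state would look like the product. It expected the new bond to be fairly short there, and it guessed that the breaking bond would be the longer of the two.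

The geometry comes before the energies. The calculated saddle point shows 1.94 Å for C3-C1 and 1.90 Å for C6-C1 at the transition state. On the meaning of the electronic measures used below: charges are IAO charges and bond orders are Wiberg bond orders in the IAO basis, at B3LYP-D3(BJ)/def2-SVP on the data set's geometries. The two bonds to the migrating carbon appear with a bond order of 0.42 for C3-C1 at the transition state and a bond order of 0.43 for C6-C1. On each bond's share of its change: C3-C1 has made 48% of its change in bond order, and C6-C1 has made 54% of its change in bond order. The two bonds within the ring that involve N4 appear with a bond order of 1.41 for C6-N4 and a bond order of 1.17 for C3-N4.

The energies need a convention: what follows is electronic energy at B3LYP-D3/TZVP in the gas phase wherever nothing else is named, with each barrier counted from the reactant as the data set optimised it on its own. The RGD1 data set reports no path followed from this saddle point at a DFT level; it assigned the saddle point to this reaction with a trained classifier; the energies, at B3LYP-D3/TZVP, are the set's own, and the bond orders and charges are ours, at B3LYP-D3(BJ)/def2-SVP on the set's geometries. The calculation gives a barrier of 83.4 kcal/mol in electronic energy at B3LYP-D3/TZVP in the gas phase (above the reactant as the data set optimised it on its own). For the two sides it gives a reaction energy of 7.4 kcal/mol in electronic energy at B3LYP-D3/TZVP in the gas phase (between the molecules of the two sides, each as the data set optimised it on its own). The way back has a reverse barrier of 75.9 kcal/mol in electronic energy at B3LYP-D3/TZVP in the gas phase (above the product as the data set optimised it on its own).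

The verdicts can now be taken item by item. On the barrier: the blind forecast of 46.0 kcal/mol for the barrier in electronic energy at B3LYP-D3/TZVP in the gas phase (above the reactant as the data set optimised it on its own) lies 37.4 kcal/mol under the calculated value. On the forming bond: the blind forecast of 2.00 Å for C3-C1 at the transition state is 0.06 Å longer than the calculated value and counts as a hit. On the breaking bond: the forecast of 2.12 Å for C6-C1 is 0.22 Å longer than the calculated value. On the position of the saddle point: the blind forecast that the transition state would be late does not hold: this is a central transition state.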